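Student: When somebody quotes the barrier of this cycloaddition, which number do they mean?

Tutor: Let us begin with the structures, and come to the numbers after that. The diene `F[C:7]([CH:6]=[CH2:4])=[CH2:8]` carries a fluorine on C7, an inner carbon of its four-carbon chain; its two ends, C4 and C8, are plain methylene groups. The other partner, `O=C/[CH:3]=[CH:1]/C(F)(F)F`, has an aldehyde group on C3 and a trifluoromethyl group on C1, on opposite sides of the C1-C3 double bond. The product `O=C[C@@H:3]1[CH2:8][C:7](F)=[CH:6][CH2:4][C@H:1]1C(F)(F)F` tells us what has to happen. C4-C1 forms and C8-C3 forms, so a six-membered carbon ring closes. C4-C6 drops to a single bond, C7-C8 drops to a single bond, C1-C3 drops to a single bond, and C6-C7 rises to a double bond, with the fluorine still on C7. In the calculation the reacting atoms form a ring of six atoms at the saddle point, with the diene s-cis and the approach exo.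

Now the open questions. How high does that one saddle point stand? And does the answer stay the same when the same geometries are given to another method?

An energy needs a convention, and here the level is ωB97M-V/def2-TZVP//B3LYP-D3(BJ)/def2-SVP in the gas phase and the energies are given in electronic energy, unless something else is named; a barrier is counted from the separated molecules. Under that convention the calculation finds a barrier of 15.7 kcal/mol in electronic energy above the separated molecules at ωB97M-V/def2-TZVP//B3LYP-D3(BJ)/def2-SVP in the gas phase.

Your question is a good one, though. The geometries were optimised once, and their energies were then evaluated again with several methods. Side by side, the barrier in electronic energy above the separated molecules in the gas phase, always with the saddle point and the minima on both sides as optimised at B3LYP-D3(BJ)/def2-SVP, comes to 8.2 kcal/mol at B3LYP-D3(BJ)/def2-SVP, 17.7 kcal/mol at B3LYP/6-31G(d), 13.2 kcal/mol at B3LYP-D3(BJ)/def2-TZVP and 15.7 kcal/mol at ωB97M-V/def2-TZVP. These are four numbers for one saddle point, and each is correct for what it names.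

It helps to take the geometry's own method as the reference. For the first alternative, set against B3LYP-D3(BJ)/def2-SVP, B3LYP/6-31G(d)//B3LYP-D3(BJ)/def2-SVP raises the barrier, counted from the separated molecules, by 9.6 kcal/mol, both in electronic energy in the gas phase. For the next one, set against B3LYP-D3(BJ)/def2-SVP, B3LYP-D3(BJ)/def2-TZVP//B3LYP-D3(BJ)/def2-SVP raises the barrier, counted from the separated molecules, by 5.0 kcal/mol, both in electronic energy in the gas phase.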